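`CC[C:9]#[N+:1][N-:2]C.c1coc([CH:4]=[O:7])n1`

Let us start at the board with what the drawing gives us. The first partner is a short chain of three linked atoms, C9, N1 and N2, with a formal plus on N1 and a formal minus on N2. An ethyl group sits on C9 at one end, and a methyl group sits on N2 at the other. The second partner is an aldehyde. Its C4 bears one hydrogen, a double bond to O7, and a five-membered ring holding one oxygen and one nitrogen, both of them neighbours of the ring carbon that is joined to C4.

We write the reaction as drawn: `CC[C:9]#[N+:1][N-:2]C.c1coc([CH:4]=[O:7])n1>>CC[C:9]1=[N:1][N:2](C)[C@@H:4](c2ncco2)[O:7]1`

As drawn, from left to right, this step is a 1,3-dipolar cycloaddition of a nitrile imine to a carbonyl group.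

Reading across the arrow, we find two new bonds, C9-O7 and N2-C4. O7-C4 drops to a single bond. C9-N1 is drawn triple on the left and double on the right, and N1-N2 is drawn single on both sides. The ethyl group stays on C9, the methyl group stays on N2, and the ring stays on C4. The product holds two five-membered rings, the one already present and a new one. The new ring runs through C9, N1, N2, C4 and O7. C4 now carries four different groups, and the product is drawn with one configuration there.

From here on we need the calculation. What follows is electronic energy at B3LYP-D3(BJ)/def2-SVP in the gas phase wherever nothing else is named, with each barrier counted from the complex of the two partners. By bond order is meant the Wiberg bond order in the IAO basis, by charge the IAO charge.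

We begin by watching two pairs of atoms, C9 with O7 and N2 with C4. 1% into the stretch of the path in which the bonds change, the electronic energy at B3LYP-D3(BJ)/def2-SVP in the gas phase stands at 2.0 kcal/mol above the complex of the two partners; C9-O7 is 2.77 Å long (bond order 0.02), N2-C4 is 2.61 Å long (0.08).

Which point of the stretch holds the transition state? The transition state comes at 50% of the stretch of the path in which the bonds change.

What barrier does the step have? The calculation gives a 5.7 kcal/mol barrier in electronic energy above the complex of the two partners at B3LYP-D3(BJ)/def2-SVP in the gas phase, and beside it stands a 4.2 kcal/mol barrier in electronic energy above the complex of the two partners at ωB97M-V/def2-TZVP//B3LYP-D3(BJ)/def2-SVP in the gas phase.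

How far have the bond changes come at the transition state? Judged by how far the bond changes have come at the transition state, 26% on average (under 40% early, over 60% late), the transition state is early; the per cent of the stretch says where it lies on the way, which is another measure.

The path has a single stage.

Now we turn back to the same two pairs of atoms, C9 with O7 and N2 with C4. 76% into the stretch of the path in which the bonds change, the electronic energy at B3LYP-D3(BJ)/def2-SVP in the gas phase stands at 5.8 kcal/mol below the complex of the two partners; C9-O7 is 1.78 Å long (bond order 0.62), N2-C4 is 1.85 Å long (0.66).

At 76% of that stretch the path is not yet at its end: the energy there lies 37.5 kcal/mol above the minimum at the product end of the path. For the whole step, the calculation gives a reaction energy of -43.3 kcal/mol in electronic energy between the minima at the two ends of the path at B3LYP-D3(BJ)/def2-SVP in the gas phase. For steps much like this one the more reliable ωB97M-V/def2-TZVP puts the reaction energy about 11 kcal/mol lower than B3LYP-D3(BJ)/def2-SVP does, which would make it about -54 kcal/mol for this step.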